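Bonds to make in `CC(=O)[N-:2][N+:1](C)=[CH2:8].C/[CH:6]=[CH:7]/[N+](=O)[O-]>>CC(=O)[N:2]1[N:1](C)[CH2:8][C@H:7]([N+](=O)[O-])[C@H:6]1C`: C8-C7 and N2-C6 are new, nothing breaks outright, C8-N1 drops to a single bond and C7-C6 drops to a single bond.

As drawn, from left to right, this step is a 1,3-dipolar cycloaddition of an azomethine imine to an alkene.

Left side, the azomethine imine: a three-atom chain running C8, N1, N2. C8 is a methylene end, double-bonded to N1. N1 carries a methyl group and the formal positive charge. N2 carries the formal negative charge and an acetyl group. Its partner is a nitropropene, drawn trans about the C7-C6 double bond. C6 bears a methyl group and one hydrogen, and C7 bears the nitro group and one hydrogen.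

Right side, a single molecule: a saturated five-membered ring, going round as N2, N1, C8, C7, C6. Both ring nitrogens are formally neutral now, each with three single bonds. C8 has four single bonds, to two hydrogens, N1 and C7. C7 and C6 are drawn as stereocentres, with their configurations specified in the product.

The energies are electronic, in the gas phase; both levels are run on one set of geometries, from B3LYP-D3(BJ)/def2-SVP; reaction energies are differences between the separate, relaxed molecules of the two sides.

The reaction energy of this step is -37.5 kcal/mol at B3LYP/def2-SVP, -46.8 kcal/mol at B3LYP-D3(BJ)/def2-SVP, a shift of -9.3 kcal/mol.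

For this class (238 counted steps), shifts run from -10.7 kcal/mol to -7.3 kcal/mol in eight cases of ten, with a median of -8.8 kcal/mol; this step, one of those counted, lies inside that span.

Given a further step of the class, the reaction energy at B3LYP-D3(BJ)/def2-SVP is estimated as the one at B3LYP/def2-SVP less 8.8 kcal/mol; the margin is 1.9 kcal/mol, that span's farthest reach from its median; the margin is on the shift between the two levels alone, not on how accurate either level is.

This step by the rule: -37.5 kcal/mol less 8.8 kcal/mol comes to -46.3 kcal/mol; the calculation at B3LYP-D3(BJ)/def2-SVP has -46.8 kcal/mol; 0.5 kcal/mol apart, inside the margin.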